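How much does the barrier of this step change when I use another level of theory?

Begin with the ring of atoms in which the bonds change, and read it off the reaction as drawn, `[N-:8]=[N+:2]=[O:6].COc1ccccc1C[C:1]#[CH:7]>>COc1ccccc1C[c:1]1[n:8][n:2][o:6][cH:7]1`. At the saddle point the reacting atoms form a ring of five: N8, N2, O6, C7 and C1. Three of them come from `[N-:8]=[N+:2]=[O:6]`, a chain in which N2 sits in the middle, with a formal positive charge, N8 at one end, with a formal negative charge, and O6 at the other end. The remaining two are the carbons of the triple bond in `[CH:7]#[C:1]Cc1ccccc1OC`. C7 is the terminal carbon and bears a hydrogen. C1 bears a methylene group, and that group links it to a benzene ring with a methoxy group on the neighbouring ring carbon. Two bonds form, O6-C7 and N8-C1, and these close the ring of the product, `COc1ccccc1Cc1conn1`.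

The step drawn here, read from left to right, is a 1,3-dipolar cycloaddition of nitrous oxide to an alkyne.

The saddle point and the minima on both sides were optimised at B3LYP-D3(BJ)/def2-SVP, and each of the other two levels, M06-2X/6-311+G(d,p) and PBE0-D3(BJ)/def2-SVP, is a single point on those geometries. So there are three questions to ask of one saddle point. What does going to each other level do to the barrier? How high is the barrier at each level? And what energy does the whole step release at each one?

To fix the convention, unless something else is named, an energy here is an electronic energy at B3LYP-D3(BJ)/def2-SVP in the gas phase and a barrier is counted from the separated molecules. Take the shifts one level at a time, as the calculation gives them: set against B3LYP-D3(BJ)/def2-SVP, M06-2X/6-311+G(d,p)//B3LYP-D3(BJ)/def2-SVP raises the barrier, counted from the separated molecules, by 5.7 kcal/mol; both barriers are in electronic energy in the gas phase. Turning to the next level, set against B3LYP-D3(BJ)/def2-SVP, PBE0-D3(BJ)/def2-SVP//B3LYP-D3(BJ)/def2-SVP moves the barrier, counted from the separated molecules, by 0.4 kcal/mol: the two values count as about the same; both barriers are in electronic energy in the gas phase.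

Now for the height of the saddle point itself: the barrier in electronic energy above the separated molecules in the gas phase, always with the saddle point and the minima on both sides as optimised at B3LYP-D3(BJ)/def2-SVP, comes to 22.6 kcal/mol at B3LYP-D3(BJ)/def2-SVP, 28.3 kcal/mol at M06-2X/6-311+G(d,p) and 23.0 kcal/mol at PBE0-D3(BJ)/def2-SVP.

The last question concerns the two ends of the path, taken in the same order of levels. The calculation starts from a reaction energy that comes to -46.7 kcal/mol between the separate, relaxed molecules of the two sides, in electronic energy at B3LYP-D3(BJ)/def2-SVP in the gas phase. Next stands a reaction energy that comes to -46.3 kcal/mol between the separate, relaxed molecules of the two sides, in electronic energy at M06-2X/6-311+G(d,p)//B3LYP-D3(BJ)/def2-SVP in the gas phase. The third entry is a reaction energy that comes to -52.5 kcal/mol between the separate, relaxed molecules of the two sides, in electronic energy at PBE0-D3(BJ)/def2-SVP//B3LYP-D3(BJ)/def2-SVP in the gas phase.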